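`C[N-:9][N+:4]#[C:5]C(F)(F)F.C/[CH:7]=[CH:3]/C`

Look at the ring of atoms in which the bonds change: N9, N4, C5, C7 and C3, a ring of five reacting atoms at the saddle point. Where do these atoms come from? Three of them belong to `C[N-:9][N+:4]#[C:5]C(F)(F)F`. There N9 carries a methyl group and the formal negative charge, N4 carries the formal positive charge, and C5 bears the trifluoromethyl group. The other two belong to `C/[CH:7]=[CH:3]/C`, where C7 and C3 are the two carbons of the double bond, each with one methyl group and one hydrogen.

What has to happen for the product `C[N:9]1[N:4]=[C:5](C(F)(F)F)[C@@H:7](C)[C@@H:3]1C` to appear? Two bonds form. C5-C7 is a new bond, and N9-C3 is a new bond as well. Inside the first molecule, C5-N4 drops to a double bond as drawn. Inside the second, C7-C3 drops to a single bond. The whole reaction is written `C[N-:9][N+:4]#[C:5]C(F)(F)F.C/[CH:7]=[CH:3]/C>>C[N:9]1[N:4]=[C:5](C(F)(F)F)[C@@H:7](C)[C@@H:3]1C`. You can also read off the drawing that the formal charges on N9 and N4 are gone in the product, and that C7 and C3 have each become a stereocentre with its methyl group.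

Now you need an energy, and with it a convention. Here it is: barriers are counted from the separated molecules; unless something else is named they are given in electronic energy, in the gas phase, at B3LYP-D3(BJ)/def2-SVP. The saddle point and the minima on both sides were optimised at that level, and every other level below is a single point on those same structures.

So the questions are these. How high is the barrier of this step? And what does the number do when you keep the structures and change the level? Take the shifts before the barriers themselves.

Start with the same functional name and basis set, the dispersion label left off: set against B3LYP-D3(BJ)/def2-SVP, B3LYP/def2-SVP//B3LYP-D3(BJ)/def2-SVP raises the barrier, counted from the separated molecules, by 7.5 kcal/mol, both in electronic energy in the gas phase. Then keep the basis set and take the next level by name: set against B3LYP-D3(BJ)/def2-SVP, PBE0-D3(BJ)/def2-SVP//B3LYP-D3(BJ)/def2-SVP moves the barrier, counted from the separated molecules, by 0.1 kcal/mol, which counts as about the same, both in electronic energy in the gas phase. What about the third level, which has another basis set too? In the calculation, set against B3LYP-D3(BJ)/def2-SVP, ωB97X-D/6-311+G(d,p)//B3LYP-D3(BJ)/def2-SVP raises the barrier, counted from the separated molecules, by 4.2 kcal/mol, both in electronic energy in the gas phase.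

With the shifts in hand, you can put the barriers side by side in the same order of levels. For this one saddle point, keeping the structures of the saddle point and of the minima on both sides as B3LYP-D3(BJ)/def2-SVP gave them, the barrier in electronic energy above the separated molecules in the gas phase is 2.1 kcal/mol at B3LYP-D3(BJ)/def2-SVP, 9.6 kcal/mol at B3LYP/def2-SVP, 2.3 kcal/mol at PBE0-D3(BJ)/def2-SVP and 6.3 kcal/mol at ωB97X-D/6-311+G(d,p).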